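Take this one from the cyclohexane end: `c1c[cH:1][c:6](-[n:7]2[c:8]([CH3:5])c(CNC3CCCCC3)c[c:9]2[CH3:2])[c:10]([F:3])c1`. The cyclohexane ring holds an amine nitrogen, a methylene links that nitrogen to a carbon of the pyrrole, and the pyrrole nitrogen N7 carries the fluorophenyl ring through C6. The pyrrole is a five-membered ring with its side arm on the carbon next to C8, and the benzene ring is six-membered. The bond N7-C6 is the part that moves. No bond forms or breaks: this is the passage of two linked aromatic rings through one plane. Around N7-C6, C10 bears a fluorine, C1 bears a hydrogen, C9 bears a methyl group and C8 bears a methyl group. The neural network potential OrbMol v2 yielded structures and energies.

The forecaster looked at the drawing and reasoned that methyl groups on both carbons flanking the nitrogen would press on the ortho positions of the aryl ring and hold the two rings close to perpendicular. The nitrogen lone pair already belonged to the aromatic sextet of the pyrrole, so conjugation with the aryl ring offered little reward for flattening. The forecaster also expected a small tilt away from the right angle, since the ortho positions were unequal and the ring could ease its fluorine contact. In the flat form, one edge would set methyl against hydrogen and the other would set methyl against fluorine, both at once, and the fluorine edge looked like the harder of the pair. Several things seemed likely to soften the barrier: the five-membered ring splayed its substituents outward, fluorine was small, and the molecule could bend its exocyclic bonds, turn its methyl groups and pucker a little. The forecaster priced the contact of methyl with hydrogen first and then added a further charge for the fluorine. The aminomethyl cyclohexyl arm sat far from the moving bond and was judged to count for almost nothing.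

Here is what the calculation gave for the same motion, one step at a time. How much does the passage cost? Gas-phase electronic energy is meant, measured from the first minimum, save where noted. On that scale the molecule faces a climb of 23.2 kcal/mol in electronic energy to the saddle point. The barrier comes from a single starting conformer. The guess for the barrier in electronic energy, 13.5 kcal/mol, turned out 9.7 kcal/mol too low. Set beside that figure is 25.7 kcal/mol as the free energy of activation at 298 K (Grimme's treatment of low modes). How do the two ends compare? The end minus the start is 0.3 kcal/mol in electronic energy, too little to call one the lower. In free energy at 298 K, the end minus the start is 0.2 kcal/mol. The potential aims to copy ωB97M-V/def2-TZVPD. Now for the shape. How far do the rings turn along the path? The twist about N7-C6 is about 70° in the starting form, 7° at the top of the barrier and about 70° in the final form. For the twist at the start the forecast came to 78°, about 8° too wide. The torsion angle C9-N7-C6-C10 is 176° at the top of the barrier. What meets what on the way through? Going through the plane brings C9 past C1 and C8 past C10. On the edge where C9 faces C1, the closest contact at the top of the barrier is H2···H1 at 1.85 Å. On the edge where C8 faces C10, the closest contact at the top of the barrier is H5···F3 at 2.22 Å. How does the bond itself behave? N7-C6 moves from 1.42 Å through 1.44 Å at the top of the barrier to 1.41 Å. The angle N7-C6-C1 is 121° in the starting form, 120° at the top of the barrier and 121° in the final form. A second flat form, C9 beside C10, was left out.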